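The one bond that has to break in `CC(C)O[C:2]1=[CH:9][C:7](=O)[C@@H:3]1C>>CC(C)O/[C:2]([CH:9]=[C:7]=O)=[CH:3]/C` is C7-C3, and no bond between two unlinked atoms has to be made. The step drawn here, read from left to right, is an electrocyclic ring opening of a cyclobutenone to a vinylketene.

What else must change can be read off the drawing. The ring of the reactant holds four atoms, C2, C9, C7 and C3, with the isopropoxy group on C2, the methyl group on C3 and the carbonyl oxygen on C7. With C7-C3 gone, the chain is open. C9-C2, drawn double in the ring, drops to a single bond. C7-C9 rises to a double bond, and C2-C3 rises to a double bond as well.

A drawing carries no energy, though. What has to be known? How high is the saddle point between these two structures, how far does that height differ from level to level, and how does the product stand against the reactant?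

The saddle point and the minima on both sides were optimised at B3LYP-D3(BJ)/def2-SVP in the gas phase, and every other level here is a single point on those structures. Barriers are counted from the reactant at its lowest located minimum; unless something else is named they are given in electronic energy, in the gas phase, at B3LYP-D3(BJ)/def2-SVP.

The height of the saddle point comes before anything else, and the calculation finds a barrier of 27.0 kcal/mol at B3LYP-D3(BJ)/def2-SVP in the gas phase, in electronic energy, above the reactant at its lowest located minimum. Does that figure hang on the dispersion term? Leaving the term out gives a barrier of 27.9 kcal/mol at B3LYP/def2-SVP//B3LYP-D3(BJ)/def2-SVP in the gas phase, in electronic energy, above the reactant at its lowest located minimum. And the basis set? Keeping the dispersion term and changing the basis set brings a barrier of 27.0 kcal/mol at B3LYP-D3(BJ)/6-31G(d)//B3LYP-D3(BJ)/def2-SVP in the gas phase, in electronic energy, above the reactant at its lowest located minimum. A sceptic next asks for another level on that same basis set, and that single point yields a barrier of 30.7 kcal/mol at M06-2X/6-31G(d)//B3LYP-D3(BJ)/def2-SVP in the gas phase, in electronic energy, above the reactant at its lowest located minimum. With another name on both counts, the last single point delivers a barrier of 31.3 kcal/mol at ωB97X-D/def2-TZVP//B3LYP-D3(BJ)/def2-SVP in the gas phase, in electronic energy, above the reactant at its lowest located minimum.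

Now the other end of the path: what separates the reactant from the product? The optimised structures carry a reaction energy of 3.5 kcal/mol at B3LYP-D3(BJ)/def2-SVP in the gas phase, in electronic energy, between the reactant and the product, each at its lowest located minimum. Leaving the dispersion term out gives a reaction energy of 3.9 kcal/mol at B3LYP/def2-SVP//B3LYP-D3(BJ)/def2-SVP in the gas phase, in electronic energy, between the reactant and the product, each at its lowest located minimum. The change of basis set brings a reaction energy of 5.0 kcal/mol at B3LYP-D3(BJ)/6-31G(d)//B3LYP-D3(BJ)/def2-SVP in the gas phase, in electronic energy, between the reactant and the product, each at its lowest located minimum. The third single point yields a reaction energy of 6.2 kcal/mol at M06-2X/6-31G(d)//B3LYP-D3(BJ)/def2-SVP in the gas phase, in electronic energy, between the reactant and the product, each at its lowest located minimum, and the last one delivers a reaction energy of 7.0 kcal/mol at ωB97X-D/def2-TZVP//B3LYP-D3(BJ)/def2-SVP in the gas phase, in electronic energy, between the reactant and the product, each at its lowest located minimum.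

How far does each barrier lie from the one at the geometry's own level? For the dispersion term, at B3LYP-D3(BJ)/def2-SVP, in electronic energy, the D3(BJ) dispersion term moves the barrier, counted from the reactant at its lowest located minimum, by 0.9 kcal/mol, which counts as about the same. For the basis set, going from B3LYP-D3(BJ)/def2-SVP to B3LYP-D3(BJ)/6-31G(d)//B3LYP-D3(BJ)/def2-SVP, in electronic energy in the gas phase, moves the barrier, counted from the reactant at its lowest located minimum, by 0.0 kcal/mol, which counts as about the same. For the third single point, going from B3LYP-D3(BJ)/def2-SVP to M06-2X/6-31G(d)//B3LYP-D3(BJ)/def2-SVP, in electronic energy in the gas phase, raises the barrier, counted from the reactant at its lowest located minimum, by 3.7 kcal/mol. And for the last one, going from B3LYP-D3(BJ)/def2-SVP to ωB97X-D/def2-TZVP//B3LYP-D3(BJ)/def2-SVP, in electronic energy in the gas phase, raises the barrier, counted from the reactant at its lowest located minimum, by 4.3 kcal/mol.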